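Before any number is trusted, it is worth asking what the drawing alone says. The reactant `C[c:2]1[n:9][cH:3][n:4](N)[c:1]1N` is a five-membered ring of three carbons and two nitrogens. C2 carries a methyl group and sits between C1 and N9. C1 carries an amino group and is joined to N4, which carries a second amino group. C3 bears only a hydrogen and links N9 to N4. In the product `C[C:2]1(/[C:1](N)=[N:4]/N)[N:9]=[CH:3]1` a three-membered ring of C2, C3 and N9 remains, and C1 hangs from C2 as a side chain with its amino group and with N4. So C2-C3 forms and N4-C3 breaks. The drawing also shows that N4-C1 rises to a double bond and that C1-C2 drops to a single bond.

What would one make of this without a calculation? The forecaster reasoned that giving up the stabilised five-membered ring for a small ring with a double bond inside it should cost a great deal. It reasoned that the amino and methyl groups would give nothing back to compensate. From such a costly change the forecaster expected a barrier above the usual range of pericyclic steps, and it expected a late transition state. On the sequence the forecaster argued that C3 would sit away from any bonding geometry with C2 in the flat ring, so that N4-C3 should lengthen before C2-C3 could close. It therefore pictured two stages, an opening that would be followed by closure of the small ring.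

Each of these claims needs its own number. To read any energy one has to know the convention: energies are given in electronic energy at B3LYP-D3(BJ)/def2-SVP in the gas phase, unless something else is named, and a barrier is counted from the minimum at the reactant end of the path. To read how strong a bond is one needs a second convention: the charges are IAO charges and the bond orders are of Wiberg's kind, in the IAO basis.

Where do C3 and its two partners stand on the way up? 24% into the stretch of the path in which the bonds change, the electronic energy at B3LYP-D3(BJ)/def2-SVP in the gas phase stands at 86.6 kcal/mol above the minimum at the reactant end of the path; C2-C3 is 1.87 Å long (bond order 0.24), N4-C3 is 1.59 Å long (0.81). The next thing to know is where the top lies, and the answer is that the transition state lies at 34% of the stretch of the path in which the bonds change. How high is it? The path's own summit corresponds to a barrier of 92.3 kcal/mol in electronic energy above the minimum at the reactant end of the path at B3LYP-D3(BJ)/def2-SVP in the gas phase. A second treatment of the same geometries yields a barrier of 88.1 kcal/mol in electronic energy above the minimum at the reactant end of the path at ωB97M-V/def2-TZVP//B3LYP-D3(BJ)/def2-SVP in the gas phase. As for the height, the blind forecast of 66.0 kcal/mol for the barrier in electronic energy above the minimum at the reactant end of the path at B3LYP-D3(BJ)/def2-SVP in the gas phase was 26.3 kcal/mol too low. Concerning the place of the summit: the blind forecast that the transition state would be late does not hold: judged by how far the bond changes have come, the transition state is central.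

Beyond the top, the thing to watch is again the pair of contacts that C3 keeps, one to C2 and one to N4. 76% into the stretch of the path in which the bonds change, the electronic energy at B3LYP-D3(BJ)/def2-SVP in the gas phase stands at 78.8 kcal/mol above the minimum at the reactant end of the path; C2-C3 is 1.48 Å long (bond order 0.89), N4-C3 is 2.06 Å long (0.25).

Which of the two bonds moves ahead of the other? Two markers bear on that. C2-C3 reaches half of its change at 34% of the stretch of the path in which the bonds change. N4-C3 reaches half of its change at 49% of that stretch. With regard to the sequence, the blind forecast that N4-C3 would change before C2-C3 along the path is one that these numbers lean against: they put C2-C3 ahead, though not by enough on every measure for a firm call. One question is left, whether the path divides into separate phases. The forecast that the path would run in two stages does not hold: along the path the bonds change in one stage.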